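`CS(=O)(=O)[N:1]=[N+:6]=[N-:4].CC(=O)N[CH:7]=[CH2:5]`

I look at what sits on the reacting atoms. A methanesulfonyl group sits on N1 of the azide, through its sulfur. N1 is joined to N6, and N6 to N4, so three nitrogens stand in a chain. N6 carries a formal plus charge and N4 a formal minus charge. In the alkene, C7 and C5 share the double bond. C7 carries one hydrogen and the nitrogen of an acetamide group. C5 is a bare methylene end.

Here is the step as drawn: `CS(=O)(=O)[N:1]=[N+:6]=[N-:4].CC(=O)N[CH:7]=[CH2:5]>>CC(=O)N[C@@H:7]1[N:1](S(C)(=O)=O)[N:6]=[N:4][CH2:5]1`.

I read the right side atom by atom. N1 is now bonded to C7, and N4 to C5, so two bonds form: N1-C7 and N4-C5. N1, N6, N4, C5 and C7 make a ring of five atoms. C7 is the ring carbon next to N1, and C5 the ring carbon next to N4. N1-N6 drops to a single bond. C7-C5 drops to a single bond. N6-N4 is drawn double on both sides. The methanesulfonyl group stays on N1, and the acetamide nitrogen stays on C7. The formal charges are gone from N6 and N4. I commit to that reading.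

The step drawn here, read from left to right, is a 1,3-dipolar cycloaddition of an azide to an alkene.

Two things stay open for me: the place of the transition state and the order of the two new bonds. To follow the path I need a common ruler. Unless something else is named, barriers are counted from the complex of the two partners and given in electronic energy, in the gas phase, at B3LYP-D3(BJ)/def2-SVP. The bond orders are of Wiberg's kind, in the IAO basis and the charges are IAO charges.

I keep my eyes on N1-C7 and N4-C5. At 27% of the stretch of the path in which the bonds change, the electronic energy at B3LYP-D3(BJ)/def2-SVP in the gas phase is 18.3 kcal/mol above the complex of the two partners, with N1-C7 at 2.39 Å (bond order 0.15), N4-C5 at 2.21 Å (0.27).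

Where does the transition state lie? The transition state lies at 37% of the stretch of the path in which the bonds change.

How high is that saddle point? The calculation finds a barrier that comes to 19.4 kcal/mol above the complex of the two partners, in electronic energy at B3LYP-D3(BJ)/def2-SVP in the gas phase. Beside it stands a barrier that comes to 24.0 kcal/mol above the complex of the two partners, in electronic energy at ωB97M-V/def2-TZVP//B3LYP-D3(BJ)/def2-SVP in the gas phase.

Now the two new bonds. Do N1-C7 and N4-C5 change together, or one after the other? Along the path N1-C7 lags behind N4-C5.

Where on the stretch does each of them reach the middle of its change? N4-C5 is half changed at 43% of the stretch of the path in which the bonds change, and N1-C7 is half changed at 64% of that stretch. Along the path the bonds change in one stage.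

I return to N1-C7 and N4-C5 once again. At 76% of the stretch of the path in which the bonds change, the electronic energy at B3LYP-D3(BJ)/def2-SVP in the gas phase is 3.6 kcal/mol above the complex of the two partners, with N1-C7 at 1.93 Å (bond order 0.60), N4-C5 at 1.55 Å (0.92).

At 76% of that stretch the path is not yet at its end: the energy there lies 20.5 kcal/mol above the minimum at the product end of the path. The calculation arrives at a -16.9 kcal/mol reaction energy between the minima at the two ends of the path, in electronic energy at B3LYP-D3(BJ)/def2-SVP in the gas phase.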